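The reactant `[CH3:5][C:7](=O)[N:9](C)[CH:6]=O` is an imide: the nitrogen N9 bears a methyl group, an acetyl group and a formyl group. In the labelling of channel 2, `C[C:7](=O)[N:9](C)[CH:6]=O`, the acetyl carbon is C7, the formyl carbon is C6, and H6 is the hydrogen on C6. Both acyl carbons are bonded to N9, and each carries one group that can be handed to the other acyl carbon. Two channels arise from this, and both give the products `CN=C=O` and `CC=O`.

Channel 2 is written `C[C:7](=O)[N:9](C)[CH:6]=O>>C[N:9]=[C:6]=O.C[CH:7]=O`. The bond C7-H6 forms, C6-H6 breaks and N9-C7 breaks. The formyl carbon stays on the nitrogen and becomes the isocyanate carbon, and the acetyl group takes up H6 and becomes the aldehyde. Channel 1 is written `C[N:9]([CH:6]=O)[C:7](=O)[CH3:5]>>C[N:9]=[C:7]=O.O=[CH:6][CH3:5]`. Here the acetyl methyl carbon is C5; C5-C6 forms, C5-C7 breaks and N9-C6 breaks. The acetyl carbon stays on the nitrogen, and the formyl group takes up the methyl group. In each channel the reacting atoms form a ring of four atoms at the transition state.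

The forecaster reasoned that the nature of the migrating group should decide between the two. A hydrogen atom was expected to bridge two carbons in a four-membered ring at an acceptable cost, since its valence orbital has no direction. The forecaster argued that a methyl group would bond poorly to both carbons at once, since it migrates through a directional orbital. The forecaster thought that the cost of breaking one acyl-nitrogen bond would be alike in the two channels. The forecaster expected that channel 2 would have the lower barrier, and it reasoned that the gap would be wide.

The saddle points are described by how far each bond has changed; bond orders are Wiberg bond orders in the IAO basis, at B3LYP-D3(BJ)/def2-SVP on the data set's geometries. In channel 2, C7-H6 stands at 50% of its change in bond order at the transition state of channel 2, C6-H6 stands at 59% of its change in bond order, and N9-C7 stands at 62% of its change in bond order. The calculation also gives a synchronicity of 0.94 at the transition state of channel 2. In channel 1, C5-C6 stands at 54% of its change in bond order at the transition state of channel 1, C5-C7 stands at 72% of its change in bond order, and N9-C6 stands at 39% of its change in bond order. Within that ring, C5-C6 is further along than N9-C6 at the transition state of channel 1, and C5-C7 is further along than N9-C6 at the transition state of channel 1.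

Next come the energies: unless something else is named, an energy here is an electronic energy at B3LYP-D3/TZVP in the gas phase, and a barrier is counted from the reactant as the data set optimised it on its own. The energies are the RGD1 data set's own, at B3LYP-D3/TZVP; the set assigned each saddle point to its reaction with a trained classifier and reports no path followed from any of them at a DFT level; bond orders and charges are ours, at B3LYP-D3(BJ)/def2-SVP on the data set's geometries. On the two product sides, the reaction energy in electronic energy at B3LYP-D3/TZVP in the gas phase (between the molecules of the two sides, each as the data set optimised it on its own) on channel 1, 22.9 kcal/mol, and that on channel 2, 22.9 kcal/mol, are about the same. On which barrier lies below the other: the blind forecast that channel 2 would have the lower barrier holds: the barrier in electronic energy at B3LYP-D3/TZVP in the gas phase (above the reactant as the data set optimised it on its own) on channel 1, 81.6 kcal/mol, is higher than that on channel 2, 68.4 kcal/mol. By the calculation, the barrier in electronic energy at B3LYP-D3/TZVP in the gas phase (above the reactant as the data set optimised it on its own) of channel 2 lies 13.2 kcal/mol below that of channel 1. On the size of that gap: the blind forecast of 18.0 kcal/mol for the gap by which channel 2 would lie below the other, both barriers taken in electronic energy at B3LYP-D3/TZVP in the gas phase (above the reactant as the data set optimised it on its own), came out 4.8 kcal/mol too large. The verdict of the calculation is that channel 2 is favoured over channel 1, of the channels that the data set holds from this reactant.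

What sets the two saddle points apart is asked one quantity at a time. On position, the transition state is central in both channels. On the mean progress of the bonds, the mean share of their change in bond order that the three forming and breaking bonds have made at the transition state of channel 1, 55%, and that at the transition state of channel 2, 57%, are about the same. On how evenly the bonds share the change, the synchronicity at the transition state of channel 2, 0.94, is larger than that at the transition state of channel 1, 0.84.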